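Let us start with what is on the board. We have two molecules, `C[N+:9](C)(C)[N-:8][C:7](=[O:6])[c:3]1ccccc1Cl`, the 2-chlorophenyl member, and `Cc1cc[c:3]([C:7](=[O:6])[N-:8][N+:9](C)(C)C)cc1`, the 4-methylphenyl member. In both, C7 is bonded to O6, to N8 and to the ring carbon C3. N8 carries a formal negative charge and is bonded to N9, which carries a formal positive charge and three methyl groups.

Only the ring differs. In the 2-chlorophenyl member the chlorine stands on the ring atom next to C3, and C3 is itself a reacting atom. In the 4-methylphenyl member the methyl group stands para to C3, further off.

Here is the reaction for the chlorinated ring: `C[N+:9](C)(C)[N-:8][C:7](=[O:6])[c:3]1ccccc1Cl>>C[N:9](C)C.Clc1cccc[c:3]1[N:8]=[C:7]=[O:6]`. We read three bonds off this drawing. C3-N8 forms, C3-C7 breaks and N8-N9 breaks, and C7-N8 rises to a double bond. N9 leaves with its three methyl groups.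

What might the ring do to this step? The forecaster pictured C3 bridging C7 and N8 in the transition state. It reasoned that C3 would carry partial positive charge there, with electron density in the ring lowering the barrier and electron withdrawal raising it. The para methyl group should feed electron density into C3. The ortho chlorine should pull on C3 and disfavour that positive character. The forecaster argued that the chlorine would also twist the ring out of conjugation with the carbonyl in the reactant. That twist was expected to work the other way and shrink the difference. The forecaster concluded that the methyl preference should still dominate and that the 4-methylphenyl member should have the lower barrier.

Unless something else is named, an energy here is an electronic energy at ωB97M-V/def2-TZVP on geometries from B3LYP-D3(BJ)/def2-SVP in the gas phase, and a barrier is counted from the minimum at the reactant end of the path. On the question of which member comes out ahead, the blind forecast that the 4-methylphenyl member would have the lower barrier does not hold: the barrier in electronic energy above the minimum at the reactant end of the path at ωB97M-V/def2-TZVP//B3LYP-D3(BJ)/def2-SVP in the gas phase for the 4-methylphenyl member, 37.9 kcal/mol, is higher than that for the 2-chlorophenyl member, 34.9 kcal/mol. The blind forecast of 1.5 kcal/mol for the gap by which the 4-methylphenyl member would lie below the other, both barriers taken in electronic energy above the minimum at the reactant end of the path at ωB97M-V/def2-TZVP//B3LYP-D3(BJ)/def2-SVP in the gas phase, came out 4.5 kcal/mol too large. Going from one member to the other, the barrier in electronic energy above the minimum at the reactant end of the path at ωB97M-V/def2-TZVP//B3LYP-D3(BJ)/def2-SVP in the gas phase of the 2-chlorophenyl member lies 3.0 kcal/mol below that of the 4-methylphenyl member.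

Now we look at the two transition states. The bond orders are of Wiberg's kind, in the IAO basis, at B3LYP-D3(BJ)/def2-SVP. The chlorine stands beside C3. The bonds to ask about are therefore those at C3, namely C3-N8 and then C3-C7, and then N8-N9 on the other side of N8. With the two saddle points next to each other on the board, the two members are about the same in the C3-N8 distance, the C3-C7 distance, the N8-N9 distance, the mean share of their change in bond order that the three forming and breaking bonds have made and the synchronicity, all at the transition state.

Next we take each member on its own and set these bonds against one another. At the transition state of the 2-chlorophenyl member, C3-N8 is less advanced than N8-N9, and at the transition state of the 2-chlorophenyl member, C3-C7 is less advanced than N8-N9. On the methyl side of the board, N8-N9 is further along than C3-N8 at the transition state of the 4-methylphenyl member, and N8-N9 is further along than C3-C7 at the transition state of the 4-methylphenyl member.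

Where do the saddle points stand along the path? The transition state is central in both members. And where does each path end? The reaction energy in electronic energy between the minima at the two ends of the path at ωB97M-V/def2-TZVP//B3LYP-D3(BJ)/def2-SVP in the gas phase for the 2-chlorophenyl member, -27.8 kcal/mol, is lower than that for the 4-methylphenyl member, -22.7 kcal/mol.

We close the board with a barrier of 30.3 kcal/mol in electronic energy above the minimum at the reactant end of the path at B3LYP-D3(BJ)/def2-SVP in the gas phase for the 2-chlorophenyl member, written next to a barrier of 34.2 kcal/mol in electronic energy above the minimum at the reactant end of the path at B3LYP-D3(BJ)/def2-SVP in the gas phase for the 4-methylphenyl member.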